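Which bonds have to be made and broken in `CC[N-:5]/[N+:3](C)=[N:9]/C.FC[C:2]#[CH:4]>>CC[N:5]1[N:3](C)[N:9](C)[C:2](CF)=[CH:4]1`: N9-C2 and N5-C4, or others as well?

As drawn, from left to right, this step is a 1,3-dipolar cycloaddition of an azimine to an alkyne.

Two bonds form, N9-C2 and N5-C4, and the drawing has no bond that breaks. N9-N3 drops to a single bond.

What does each molecule bring to those bonds? The azimine `CC[N-:5]/[N+:3](C)=[N:9]/C` is an open chain of three nitrogens. N5, at one end, carries the negative charge and an ethyl group. N3, in the middle, carries the positive charge and a methyl group. N9, at the other end, carries a methyl group. In the alkyne `[CH:4]#[C:2]CF`, C4 is the terminal carbon with one hydrogen, and C2 bears the fluoromethyl group.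

Which atom meets which? The new bond N9-C2 joins the methyl-bearing end nitrogen to the carbon with the fluoromethyl group. The new bond N5-C4 joins the ethyl-bearing nitrogen to the terminal carbon.

What stands on the right? The product `CC[N:5]1[CH:4]=[C:2](CF)[N:9](C)[N:3]1C` is a ring of five atoms, running N5, N3, N9, C2, C4, with no formal charge, and C2-C4 is drawn as its one double bond.

Barriers are told in electronic energy, at B3LYP-D3(BJ)/def2-SVP; each barrier stands above the separated molecules; every structure stays as optimised in the gas phase; a solvent model changes the energy alone. In the gas phase this step's barrier is 11.6 kcal/mol; in a conductor-like polarizable continuum model of acetonitrile it is 14.6 kcal/mol, a shift of +3.0 kcal/mol with the change of medium. With 406 steps of this class counted, the barrier shifts by a median of +3.6 kcal/mol, in eight of ten steps by +1.4 kcal/mol to +5.9 kcal/mol; this step, itself counted, lies within that span. When a further step of the class is taken up, add 3.6 kcal/mol to the value in the gas phase, and the result estimates that step's barrier in the conductor-like model of acetonitrile, plus or minus 2.3 kcal/mol, the span's greatest distance from the median; the margin is as wide as the shift scatters in the class and says nothing of a model's accuracy; at 2.3 kcal/mol the margin is over half of the median's 3.6 kcal/mol: the rule says which way the barrier shifts rather than how far. On the present step 11.6 kcal/mol plus 3.6 kcal/mol comes out at 15.2 kcal/mol; in the conductor-like model of acetonitrile the calculation finds 14.6 kcal/mol, and that leaves 0.6 kcal/mol, inside the margin; the barrier in the gas phase, left as it is, lies 3.0 kcal/mol from the value computed in the conductor-like model of acetonitrile.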